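Begin with what the drawing alone guarantees. In `Clc1ccccc1[C:4]#[N+:3][O-:5]` the carbon C4 carries a phenyl ring with a chlorine on the ring carbon next to the point of attachment, and C4 is tied to N3, which in turn carries O5. In `C[C:8]#[CH:7]` the triple bond has two different ends: C8 carries a methyl group and C7 carries a hydrogen.

What has to be known next is which end meets which atom. C4 and O5 are the two ends of the unit that adds across the triple bond, and each can reach either carbon. On the substituted carbon at carbon path, C4-C8 and O5-C7 form: `Clc1ccccc1[C:4]#[N+:3][O-:5].C[C:8]#[CH:7]>>C[c:8]1[c:4](-c2ccccc2Cl)[n:3][o:5][cH:7]1`. On the substituted carbon at oxygen path, C4-C7 and O5-C8 form: `Clc1ccccc1[C:4]#[N+:3][O-:5].C[C:8]#[CH:7]>>C[c:8]1[o:5][n:3][c:4](-c2ccccc2Cl)[cH:7]1`. Both products hold a ring of five atoms, built from C4, N3, O5, C7 and C8. In the first product the methyl-bearing C8 is bonded to C4, the carbon with the aryl ring. In the second, C8 is bonded to O5, and C7 stands between C8 and C4.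

What can be said before any energy exists? Nothing beyond an expectation, and it should be labelled as one. The forecaster reasoned that the nitrile oxide would be the electrophilic partner at carbon, with its lowest unoccupied orbital largest on C4. It reasoned that the methyl group would push density toward the far end, which should give C7 the largest coefficient in the highest occupied orbital. The forecaster expected that this matching would join C4 to C7 and O5 to C8. It thought that the methyl group would then stay away from the aryl ring on C4, and that the ortho chlorine would reinforce that preference. The forecaster judged that the substituted carbon at oxygen path would have the lower barrier. It guessed a width for the gap between the two barriers from the size of the methyl group.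

Energies are given in electronic energy at ωB97M-V/def2-TZVP//B3LYP-D3(BJ)/def2-SVP in the gas phase and a barrier is counted from the separated molecules, unless something else is named. The blind forecast that the substituted carbon at oxygen path would have the lower barrier holds: the barrier in electronic energy above the separated molecules at ωB97M-V/def2-TZVP//B3LYP-D3(BJ)/def2-SVP in the gas phase on the substituted carbon at oxygen path, 15.1 kcal/mol, is lower than that on the substituted carbon at carbon path, 16.3 kcal/mol. As for the width, the blind forecast of 2.5 kcal/mol for the gap by which the substituted carbon at oxygen path would lie below the other, both barriers taken in electronic energy above the separated molecules at ωB97M-V/def2-TZVP//B3LYP-D3(BJ)/def2-SVP in the gas phase, came out 1.3 kcal/mol too large, which counts as a hit.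

The exact difference deserves a sentence of its own: the barrier in electronic energy above the separated molecules at ωB97M-V/def2-TZVP//B3LYP-D3(BJ)/def2-SVP in the gas phase of the substituted carbon at carbon path lies 1.2 kcal/mol above that of the substituted carbon at oxygen path. The substituted carbon at oxygen path is favoured over the substituted carbon at carbon path, of the paths computed.

What sets the two transition states apart? A sceptic asks where on the path they stand. The transition state is early in both paths.

How far have the new bonds come? That question needs a definition: charges are IAO charges and bond orders are Wiberg bond orders in the IAO basis, at B3LYP-D3(BJ)/def2-SVP. Take the two new bonds of one path. C4-C8 has covered 22% of the way to its product bond order at the transition state of the substituted carbon at carbon path, and O5-C7 has covered 19% of the way to its product bond order. Do those two figures differ in any way that counts? At the transition state of the substituted carbon at carbon path, C4-C8 and O5-C7 are about equally far along. The rival path has its own pair of figures. C4-C7 has covered 23% of the way to its product bond order at the transition state of the substituted carbon at oxygen path, and O5-C8 has covered 16% of the way to its product bond order.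

Where do the charges stand? Begin with the atoms common to both paths: the two paths are about the same in the charge on C4 and the charge on O5, all at the transition state. That leaves the two carbons of the triple bond. On one path they carry a charge of -0.26 e on C7 at the transition state of the substituted carbon at oxygen path and a charge of 0.03 e on C8. The other path shows a charge of -0.05 e on C8 at the transition state of the substituted carbon at carbon path and a charge of -0.19 e on C7.

And the far end of each path, the two products? The reaction energy in electronic energy between the separate, relaxed molecules of the two sides at ωB97M-V/def2-TZVP//B3LYP-D3(BJ)/def2-SVP in the gas phase on the substituted carbon at oxygen path, -84.5 kcal/mol, is lower than that on the substituted carbon at carbon path, -81.2 kcal/mol.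

One check remains: how far does the gap hang on the method? The geometry's own level brings a barrier on the substituted carbon at oxygen path of 11.1 kcal/mol in electronic energy above the separated molecules at B3LYP-D3(BJ)/def2-SVP in the gas phase. Beside it stands a barrier on the substituted carbon at carbon path of 12.1 kcal/mol in electronic energy above the separated molecules at B3LYP-D3(BJ)/def2-SVP in the gas phase.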